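Which groups sit on or next to the reacting atoms? In the reactant `CC(C)O[C@@H:2]1[C:1](C)=[CH:3][O:7]1`, C2 carries an isopropoxy group and a hydrogen, C1 carries a methyl group, and C3 carries a hydrogen. The four-membered ring runs through C2, C1, C3 and O7, with the double bond between C1 and C3, and C2 is bonded to two oxygens, O7 and the isopropoxy oxygen.

What does the drawing give on the other side? The product is `CC(C)O/[CH:2]=[C:1](\C)[CH:3]=[O:7]`. The step drawn here, read from left to right, is a four-electron ring opening of a 2H-oxete.

Which bonds change? O7-C2 breaks, and the ring opens. C3-C1 drops to a single bond, O7-C3 rises to a double bond, and C1-C2 rises to a double bond.

What does the open chain hold? C3 and O7 make up an aldehyde group on C1, and the isopropoxy group on C2 makes the other end an enol ether.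

No structure was relaxed in a solvent model: each such model acts on the gas-phase geometries as they are; as its zero a barrier has the reactant at its lowest located minimum; the barriers told here are electronic energies, all at B3LYP-D3(BJ)/def2-SVP. From the gas phase to a conductor-like polarizable continuum model of toluene this step's barrier goes from 11.3 kcal/mol to 10.3 kcal/mol; the shift with the change of medium is -1.0 kcal/mol. Across the 318 steps counted in this class, this change of medium moves the barrier by -0.9 kcal/mol in the median; -1.3 kcal/mol to -0.4 kcal/mol covers eight of ten steps; this step, itself counted, lies within that span. Should a further step of the class come up, take 0.9 kcal/mol off its barrier in the gas phase to estimate the one in the conductor-like model of toluene, in most cases within 0.5 kcal/mol, the span's greatest distance from the median; the margin is on the shift alone, not on how true the continuum model is; at 0.5 kcal/mol the margin is over half of the median's 0.9 kcal/mol: the rule says which way the barrier shifts rather than how far. This step's barrier by the rule is 11.3 kcal/mol less 0.9 kcal/mol, which is 10.4 kcal/mol, while the conductor-like model of toluene gives 10.3 kcal/mol; the gap, 0.1 kcal/mol, lies inside the margin; without the 0.9 kcal/mol of the rule the gap is 1.0 kcal/mol.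

How often such an estimate holds was counted on some computed cases of the class; for further cases it may hold less often.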